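`CC(=O)[C:7](C)=[N+:3]=[N-:9].CC(=O)OC[C:5]#[C:4]C`

Notes to self on one step, so I keep straight which number belongs to which level. C7 carries a methyl group and an acetyl group, and N3 and N9 run on from it as the diazo unit. On the alkyne, C4 carries a methyl group, and C5 carries a methylene group that holds the oxygen of an acetate.

The step as drawn: `CC(=O)[C:7](C)=[N+:3]=[N-:9].CC(=O)OC[C:5]#[C:4]C>>CC(=O)OC[C:5]1=[C:4](C)[C@:7](C)(C(C)=O)[N:3]=[N:9]1`

As drawn, from left to right, this step is a 1,3-dipolar cycloaddition of a diazo compound to an alkyne.

Reading the drawing, C7-C4 and N9-C5 are the two new bonds, and C7, N3, N9, C5 and C4 make up a ring of five atoms in the product. C7-N3 drops to a single bond. C4-C5, a triple bond in the alkyne, is a double bond in the ring. In the product C7 holds four single bonds: to its methyl group, its acetyl group, N3 and C4.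

The saddle point and the minima on both sides were optimised at B3LYP-D3(BJ)/def2-SVP in gas phase, and every other level here is a single point on those geometries. At the saddle point the reacting atoms form a ring of five atoms, and the shape is s-trans: the carbonyl group on C7 has its oxygen on the side of its bond to C7 away from the double bond C7-N3.

What is the barrier at the geometry's own level, and what is the reaction energy? How far do those two numbers differ once the level changes and the structures stay put?

Here the level is B3LYP-D3(BJ)/def2-SVP in the gas phase, energies are told in electronic energy and a barrier is measured from the separated molecules, save where something else is named. The saddle point of this step carries a barrier of 11.5 kcal/mol at B3LYP-D3(BJ)/def2-SVP in the gas phase, in electronic energy, above the separated molecules. The ring product comes with a reaction energy of -49.7 kcal/mol at B3LYP-D3(BJ)/def2-SVP in the gas phase, in electronic energy, between the separate, relaxed molecules of the two sides.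

Now the single points. The two levels that share a basis set go next to each other, and the one with its own basis set goes behind them. What does B3LYP/6-31G(d) make of the same saddle point? On those geometries the calculation gives a barrier of 21.1 kcal/mol at B3LYP/6-31G(d)//B3LYP-D3(BJ)/def2-SVP in the gas phase, in electronic energy, above the separated molecules. For the ring product it gives a reaction energy of -40.2 kcal/mol at B3LYP/6-31G(d)//B3LYP-D3(BJ)/def2-SVP in the gas phase, in electronic energy, between the separate, relaxed molecules of the two sides. In electronic energy in the gas phase, the change from B3LYP-D3(BJ)/def2-SVP to B3LYP/6-31G(d)//B3LYP-D3(BJ)/def2-SVP raises the barrier, counted from the separated molecules, by 9.6 kcal/mol.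

Same basis set, other functional: what does M06-2X/6-31G(d) say? Computed on those geometries, the saddle point has a barrier of 14.0 kcal/mol at M06-2X/6-31G(d)//B3LYP-D3(BJ)/def2-SVP in the gas phase, in electronic energy, above the separated molecules. The ring product comes out with a reaction energy of -54.4 kcal/mol at M06-2X/6-31G(d)//B3LYP-D3(BJ)/def2-SVP in the gas phase, in electronic energy, between the separate, relaxed molecules of the two sides. In electronic energy in the gas phase, the change from B3LYP-D3(BJ)/def2-SVP to M06-2X/6-31G(d)//B3LYP-D3(BJ)/def2-SVP raises the barrier, counted from the separated molecules, by 2.5 kcal/mol.

Then comes ωB97X-D/def2-TZVP, with a basis set and a functional of its own. On the same geometries the saddle point has a barrier of 19.1 kcal/mol at ωB97X-D/def2-TZVP//B3LYP-D3(BJ)/def2-SVP in the gas phase, in electronic energy, above the separated molecules. The ring product carries a reaction energy of -48.9 kcal/mol at ωB97X-D/def2-TZVP//B3LYP-D3(BJ)/def2-SVP in the gas phase, in electronic energy, between the separate, relaxed molecules of the two sides. In electronic energy in the gas phase, the change from B3LYP-D3(BJ)/def2-SVP to ωB97X-D/def2-TZVP//B3LYP-D3(BJ)/def2-SVP raises the barrier, counted from the separated molecules, by 7.6 kcal/mol.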